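`CC(C)=[C:1]1[O:7][C:8](=O)[C@H:4]1C(=O)C(F)(F)F`

Bonds to track: C4-C1, C8-O7, C4-C8 and O7-C1, all in `CC(C)=[C:1]1[O:7][C:8](=O)[C@H:4]1C(=O)C(F)(F)F>>CC(C)=[C:1]=[O:7].O=C(C(F)(F)F)[CH:4]=[C:8]=O`.

As drawn, from left to right, this step is a [2+2] cycloreversion of a 4-alkylidene beta-lactone to two ketenes.

The reactant, `CC(C)=[C:1]1[O:7][C:8](=O)[C@H:4]1C(=O)C(F)(F)F`, is a single molecule with a single ring, and that ring has four atoms. C1 is bonded to O7, O7 to C8, C8 to C4, and C4 back to C1. O7 is the ring oxygen, and it links the two carbons C1 and C8. C8 is the carbonyl carbon of the lactone: it bears a carbonyl oxygen outside the ring, and that oxygen stays on C8 on both sides of the arrow. C1 bears no hydrogen. Its third neighbour is a carbon outside the ring, joined by a double bond and bearing two methyl groups, and that double bond is also drawn on both sides of the arrow. C4 is the stereocentre of the reactant. It bears one hydrogen and a trifluoroacetyl group, a ketone carbonyl whose carbon also bears a trifluoromethyl group.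

The four ring bonds split into two pairs of opposite sides. C4-C1 and C8-O7 are one pair, and both break. O7-C1 and C4-C8 are the other pair: these two stay in place, and each rises to a double bond.

One molecule on the left gives two on the right, and the ring is gone. In `CC(C)=[C:1]=[O:7]`, C1 now has double bonds to O7 and to the carbon with the two methyl groups. In `O=[C:8]=[CH:4]C(=O)C(F)(F)F`, C8 now has double bonds to C4 and to its carbonyl oxygen, and C4, no longer a stereocentre, bears the hydrogen and the trifluoroacetyl group.

Both barriers count from the reactant at its lowest located minimum, at B3LYP-D3(BJ)/def2-SVP, with geometries and harmonic frequencies of that level, as an ideal gas at 298.15 K and 1 atm; in this class one molecule passes through the saddle point.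

Added here are the changes in zero-point energy and thermal enthalpy and the entropy term, which is minus the temperature times the change in entropy.

In electronic energy 50.6 kcal/mol, in free energy 45.9 kcal/mol: this reaction's correction comes to -4.7 kcal/mol.

The entropy term alone comes to -2.4 kcal/mol: a single molecule keeps its translation and nearly all its rotation on the way to the saddle point.

In the 55 reactions counted for this class the median correction is -3.2 kcal/mol, four in five from -3.7 kcal/mol to -2.8 kcal/mol; here it lies under that range.

Taking 3.2 kcal/mol off the electronic barrier of each of these reactions gave the one in free energy to within 0.5 kcal/mol in at least four cases in five: the margin to keep.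

Here: 47.4 kcal/mol with the median correction, 45.9 kcal/mol by the calculation: 1.5 kcal/mol apart, outside the margin.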